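`C/[CH:4]=[C:6](/N)[CH:7](O)[OH:5]`

A methyl group sits on C4, an amino group on C6, and C7 carries one hydrogen and two hydroxyl groups, as the drawing shows: `C/[CH:4]=[C:6](/N)[CH:7](O)[OH:5]>>C[C@@H:4]([OH:5])/[C:6](N)=[CH:7]/O`. The steps of one class all share one pattern of changing bonds between the same elements; in this step a carbon-oxygen bond forms, a carbon-oxygen bond breaks, a carbon-carbon single bond becomes a double bond and a carbon-carbon double bond becomes a single bond; the members are steps that start from one molecule, taken from two public data sets and computed anew. For the class it counts which bonds change and which of them share an atom, nothing else in the molecule; no member has more than 10 non-hydrogen atoms. The reactant is an open chain with a carbon-carbon double bond between C4 and C6, and C7, the carbon next to C6, is a geminal diol carbon. O5 is the oxygen of one of its two hydroxyl groups, and C4, at the other end of the double bond from C7, bears one hydrogen beside its methyl group. In this step O5 changes carbon. C4-O5 forms as a new bond and C7-O5 breaks. C6-C4 drops to a single bond and C7-C6 rises to a double bond. At the saddle point, C4, C6, C7 and O5 form a ring of four atoms. The product has a new stereocentre at C4, which bears the methyl group, one hydrogen and the hydroxyl group of O5. Its new double bond joins C6, with the amino group, to C7, which bears one hydrogen and one hydroxyl group. The two oxygens, both on C7 in the reactant, stand on separate carbons in the product. On geometries from B3LYP-D3(BJ)/def2-SVP throughout: electronic energies in the gas phase, with barriers from the minimum at the reactant end of the path. The barrier of this step: 67.0 kcal/mol at B3LYP/def2-SVP; 65.9 kcal/mol at B3LYP-D3(BJ)/def2-SVP; the move, -1.1 kcal/mol. Its class, 302 steps computed alike, has a median of -0.4 kcal/mol for that change, with eight of ten from -1.1 kcal/mol to +0.2 kcal/mol: this step lies at the lower edge of that span. A small median move, -0.4 kcal/mol: the allowance is what to mind; take the barrier at B3LYP/def2-SVP of a next step computed alike and add the median of its class; the barrier at B3LYP-D3(BJ)/def2-SVP should lie within 0.7 kcal/mol of that: of the steps counted, eight of ten or more bear that out. Left as it stands, this step's 67.0 kcal/mol at B3LYP/def2-SVP lies 1.1 kcal/mol from its barrier at B3LYP-D3(BJ)/def2-SVP; once the median is added the distance is 0.7 kcal/mol (the sum: 66.6 kcal/mol): within the allowance. This step belongs to the 302 steps counted.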